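`CS[C:9]1=[CH:3][C@@H:5]2[C:10](=O)[O:7][C@H:4]1[C:11](Cl)=[CH:1]2`

Start with the drawing. The molecule is a six-membered carbon ring spanned by a two-atom ester bridge. Oxygen O7 of that bridge sits on C4, and its carbonyl carbon C10 sits on C5. Each of these two bridgehead carbons carries one hydrogen. Beside C4 stand C9, which bears the methylthio group, and C11, which bears the chlorine. Beside C5 stand C3 and C1, each with one hydrogen. The ring holds two double bonds, C3-C9 and C1-C11.

As drawn, the step runs `CS[C:9]1=[CH:3][C@@H:5]2[C:10](=O)[O:7][C@H:4]1[C:11](Cl)=[CH:1]2>>O=[C:10]=[O:7].CS[c:9]1[cH:4][c:11](Cl)[cH:1][cH:5][cH:3]1`.

As drawn, from left to right, this step is a retro-Diels-Alder loss of carbon dioxide from the bicyclic adduct of a 2-pyrone and an alkyne.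

The bonds that must go are C5-C10 and C4-O7. The bridge atoms leave as carbon dioxide. The carbons of the ring stay behind as a benzene ring that keeps the methylthio group and the chlorine.

The forecaster reasoned that a benzene ring and carbon dioxide were very stable products, and it judged that the energy released should be very large. It expected the climb to stay moderate. The forecaster reasoned that the growing benzene ring would steady the saddle point, and it judged both breaking bonds to be fairly weak. The forecaster assumed that the methylthio group and the chlorine would leave this picture qualitatively unchanged.

How high is the climb? For the numbers, barriers are counted from the reactant at its lowest located minimum; unless something else is named they are given in electronic energy, in the gas phase, at ωB97M-V/def2-TZVP//B3LYP-D3(BJ)/def2-SVP. The calculation gives a barrier of 21.2 kcal/mol in electronic energy above the reactant at its lowest located minimum at ωB97M-V/def2-TZVP//B3LYP-D3(BJ)/def2-SVP in the gas phase. On the height of the climb, the blind forecast of 24.0 kcal/mol for the barrier in electronic energy above the reactant at its lowest located minimum at ωB97M-V/def2-TZVP//B3LYP-D3(BJ)/def2-SVP in the gas phase lies 2.8 kcal/mol over the calculated value.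

The count can also start at the reactant end of the path itself, and there the step shows a barrier of 21.0 kcal/mol in electronic energy above the minimum at the reactant end of the path at ωB97M-V/def2-TZVP//B3LYP-D3(BJ)/def2-SVP in the gas phase.

Now keep the geometries and change the method. The barrier in electronic energy above the reactant at its lowest located minimum in the gas phase, always with the saddle point and the minima on both sides as optimised at B3LYP-D3(BJ)/def2-SVP, comes to 16.9 kcal/mol at B3LYP-D3(BJ)/def2-SVP, 15.9 kcal/mol at B3LYP/6-31G(d), 14.9 kcal/mol at B3LYP-D3(BJ)/def2-TZVP, 22.7 kcal/mol at M06-2X/6-31G(d) and 21.2 kcal/mol at ωB97M-V/def2-TZVP. Taking the changes one at a time, in electronic energy in the gas phase, the change from B3LYP-D3(BJ)/def2-SVP to B3LYP/6-31G(d)//B3LYP-D3(BJ)/def2-SVP moves the barrier, counted from the reactant at its lowest located minimum, by 1.0 kcal/mol, which counts as about the same. Next, in electronic energy in the gas phase, the change from B3LYP-D3(BJ)/def2-SVP to B3LYP-D3(BJ)/def2-TZVP//B3LYP-D3(BJ)/def2-SVP lowers the barrier, counted from the reactant at its lowest located minimum, by 2.0 kcal/mol. Then, in electronic energy in the gas phase, the change from B3LYP-D3(BJ)/def2-SVP to M06-2X/6-31G(d)//B3LYP-D3(BJ)/def2-SVP raises the barrier, counted from the reactant at its lowest located minimum, by 5.8 kcal/mol.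

Solvent comes last, in four treatments. In the first, going from the gas phase to a conductor-like polarizable continuum model of acetonitrile at B3LYP-D3(BJ)/def2-SVP, in electronic energy, lowers the barrier, counted from the reactant at its lowest located minimum, by 1.1 kcal/mol. In the second, going from the gas phase to the SMD (solvation model based on density) continuum model of acetonitrile at B3LYP-D3(BJ)/def2-SVP, in electronic energy, moves the barrier, counted from the reactant at its lowest located minimum, by 0.9 kcal/mol, which counts as about the same. In the third, going from the gas phase to a conductor-like polarizable continuum model of toluene at B3LYP-D3(BJ)/def2-SVP, in electronic energy, moves the barrier, counted from the reactant at its lowest located minimum, by 0.6 kcal/mol, which counts as about the same. In the fourth, going from the gas phase to the SMD (solvation model based on density) continuum model of toluene at B3LYP-D3(BJ)/def2-SVP, in electronic energy, moves the barrier, counted from the reactant at its lowest located minimum, by 0.4 kcal/mol, which counts as about the same.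

Where does the step lead? The step shows a reaction energy in electronic energy between the minima at the two ends of the path at B3LYP-D3(BJ)/def2-SVP in the gas phase that comes to -55.0 kcal/mol. It also shows a reaction energy in electronic energy between the minima at the two ends of the path at ωB97M-V/def2-TZVP//B3LYP-D3(BJ)/def2-SVP in the gas phase that comes to -49.1 kcal/mol. The two sides show a reaction energy in electronic energy between the separate, relaxed molecules of the two sides at ωB97M-V/def2-TZVP//B3LYP-D3(BJ)/def2-SVP in the gas phase that comes to -44.9 kcal/mol. For the end of the step, the blind forecast of -56.0 kcal/mol for the reaction energy in electronic energy between the separate, relaxed molecules of the two sides at ωB97M-V/def2-TZVP//B3LYP-D3(BJ)/def2-SVP in the gas phase lies 11.1 kcal/mol under the calculated value.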